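Which bonds have to be made and broken in `C[C:6]#[N+:9][O-:2].O=C/[CH:8]=[CH:7]/c1ccco1>>C[C:6]1=[N:9][O:2][C@H:8](C=O)[C@H:7]1c1ccco1`? Two bonds form: C6-C7 and O2-C8. No bond breaks outright as drawn. In the same step, C6-N9 drops to a double bond and C7-C8 drops to a single bond.

What does each partner bring? One partner, `C[C:6]#[N+:9][O-:2]`, is a short chain: a methyl group on C6, a triple bond from C6 to N9, and a single bond from N9 to O2. N9 carries a formal positive charge and O2 a formal negative charge. The other partner, `O=C/[CH:8]=[CH:7]/c1ccco1`, has a carbon-carbon double bond between C7 and C8, with a furan ring on C7 and an aldehyde group on C8.

Which end of the chain meets which carbon? C6 joins C7, the carbon with the furan ring. O2 joins C8, the carbon with the aldehyde group.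

What ring comes out? In the drawn product, C6, C7, C8, O2 and N9 make a five-membered ring, and the path around it closes from N9 back to C6. Three of these atoms come from the chain and two from the carbon-carbon double bond. O2 stands between N9 and C8. The formal charges of the chain are gone from the drawn product. The methyl group stays on C6, the furan ring on C7 and the aldehyde group on C8, all outside the new ring. C7 and C8 each keep one hydrogen, and each is a stereocentre as drawn.

What shape does the saddle point have? At the transition state the reacting atoms form a ring of five atoms, and the aldehyde's carbonyl group is s-cis to the reacting C7-C8 double bond.

How high does that saddle point stand?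

Each number in a solvent rests on single points at the gas-phase geometries, in electronic energy at B3LYP-D3(BJ)/def2-SVP, and is set against the gas phase; the barrier is counted from the complex of the two partners; up to 0.5 kcal/mol counts as about the same. For the joining of the two partners, the calculation gives a barrier of 14.9 kcal/mol in the gas phase.

The conductor-like model raises the barrier by 1.5 kcal/mol in acetonitrile and raises it by 0.8 kcal/mol in toluene. SMD raises the barrier by 1.6 kcal/mol in acetonitrile and raises it by 1.3 kcal/mol in toluene. Which of the two continuum models is used, the conductor-like one or SMD, moves the barrier by no more than 0.5 kcal/mol for either solvent.

By charge is meant the IAO charge. The labelled atoms are C6, N9 and O2 of the chain and C7 and C8 of the carbon-carbon double bond, and at them C6-C7 and O2-C8 form, C6-N9 drops to a double bond and C7-C8 drops to a single bond. At the transition state the labelled atoms bear 0.13 e less charge, signs aside, than at the reactant end of the path. Of every 100 steps computed alike whose labelled atoms bear over 0.10 e less charge, signs aside, at the transition state, acetonitrile in the conductor-like model lowers the barrier in 30, leaves it about the same in 35 and raises it in 35: this step is one of the 35 with the higher barrier; in SMD acetonitrile raises this step's barrier.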